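What could the forecaster see, and what could it not? It had the drawing of the step, the list of bonds that change, and the name of the method. It had no energy, no length and no bond order from the calculation. The drawing is `C=CC[N:6]=[N+:9]=[N-:5].COC(=O)O[CH:2]=[C:7](C)C>>C=CC[N:6]1[N:9]=[N:5][C@@H:2](OC(=O)OC)[C:7]1(C)C`. The step drawn here, read from left to right, is a 1,3-dipolar cycloaddition of an azide to an alkene. In that drawing, partner A is `C=CC[N:6]=[N+:9]=[N-:5]`, which bears N5, N6 and N9, and partner B is `COC(=O)O[CH:2]=[C:7](C)C`, which bears C2 and C7. N6 carries the allyl group, C7 carries two methyl groups, and C2 carries one hydrogen and the oxygen of the carbonate group. The bonds N6-C7 and N5-C2 form and close a ring of five atoms. C7-C2 drops to a single bond, and so does N6-N9.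

What can be reasoned from so little? The forecaster reasoned that the oxygen on C2 would make C7 the nucleophilic carbon. It expected a nucleophile to go for the terminal nitrogen N5. The forecaster concluded that pairing C7 with N6 and C2 with N5 would be a mismatch. It judged that the two methyl groups on C7 would slow the formation of that bond. The mismatch and the methyl groups should both raise the barrier. N5-C2 should also be the shorter of the two new bonds at the saddle point, and N6-C7 should be the longer. The forecaster pictured a central transition state, midway along the path.

Now the calculation, one question at a time. Does the path halt anywhere between its two ends? In the calculation, along the path the bonds change in one stage.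

How long are the new bonds at the saddle point? The optimised structure has N6-C7 at 2.18 Å at the transition state. The forecast of 2.35 Å for N6-C7 was 0.17 Å too long. The same structure has N5-C2 at 2.11 Å. The forecast of 2.05 Å for N5-C2 was 0.06 Å too short, which counts as a hit. Then the path closes the ring, with N6-C7 at 1.48 Å at the product end of the path and N5-C2 at 1.48 Å.

Lengths alone say nothing of how the electrons are shared, and a second measure is needed: by bond order is meant the Wiberg bond order in the IAO basis, by charge the IAO charge, at B3LYP-D3(BJ)/def2-SVP. Back at the saddle point, the new bonds have an N6-C7 bond order of 0.30 at the transition state and an N5-C2 bond order of 0.37. The bonds already present in the partners carry an N6-N9 bond order of 1.43, a C7-C2 bond order of 1.45 and an N9-N5 bond order of 2.05. What do those figures mean as progress? N6-C7 stands at 32% of its change in bond order, and N5-C2 stands at 37% of its change in bond order. On average the two forming bonds stand at 35% of their change in bond order. The pair also has a synchronicity of 0.92 at the transition state. The blind forecast that the transition state would be central does not hold: the saddle point is early.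

What remains to be known is the cost, and a cost needs a convention: here the level is ωB97M-V/def2-TZVP//B3LYP-D3(BJ)/def2-SVP in the gas phase, energies are told in free energy (harmonic, 1 M) and a barrier is measured from the complex of the two partners, save where something else is named. Which partner pays the bill for changing shape? The electronic distortion energy of partner B at B3LYP-D3(BJ)/def2-SVP in the gas phase, 10.5 kcal/mol, is smaller than that of partner A, 23.6 kcal/mol. And what passes between the two partners once they have those shapes? The saddle point holds an electronic interaction energy of -19.5 kcal/mol between the two distorted partners at the transition state at B3LYP-D3(BJ)/def2-SVP in the gas phase.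

And the step as a whole? It has a reaction energy that comes to -19.3 kcal/mol in free energy (harmonic, 1 M) between the minima at the two ends of the path at ωB97M-V/def2-TZVP//B3LYP-D3(BJ)/def2-SVP in the gas phase. The last question is the height of the climb from the complex, and how much it depends on the method. Level after level on the same structures (the saddle point and the minima on both sides, from B3LYP-D3(BJ)/def2-SVP), the barrier in free energy (harmonic, 1 M) above the complex of the two partners in the gas phase reads 25.9 kcal/mol at B3LYP-D3(BJ)/def2-SVP, 28.2 kcal/mol at B3LYP-D3(BJ)/def2-TZVP, 27.4 kcal/mol at PBE0-D3(BJ)/def2-TZVP, 29.3 kcal/mol at ωB97X-D/6-311+G(d,p) and 30.2 kcal/mol at ωB97M-V/def2-TZVP. The blind forecast of 30.0 kcal/mol for the barrier in free energy (harmonic, 1 M) above the complex of the two partners at ωB97M-V/def2-TZVP//B3LYP-D3(BJ)/def2-SVP in the gas phase was 0.2 kcal/mol too low, which counts as a hit.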